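`C[C:5](C)(/[CH:2]=[CH:1]/C=O)[O:3][C:4](C(F)(F)F)=[NH:7]`

I begin with what sits where. C5 carries two methyl groups and O3. C5 is bonded to C2, and C2 is doubly bonded to C1. C1 carries an aldehyde group. O3 is bonded to C4, and C4 carries a trifluoromethyl group and a double bond to N7. I write the step down as drawn: `C[C:5](C)(/[CH:2]=[CH:1]/C=O)[O:3][C:4](C(F)(F)F)=[NH:7]>>C[C:5](C)=[CH:2][C@@H:1](C=O)[NH:7][C:4](C(F)(F)F)=[O:3]`.

As drawn, from left to right, this step is a [3,3]-sigmatropic rearrangement of an allylic imidate to an amide (the Overman type).

Now the bonds, one at a time. N7-C1 forms. O3-C5 breaks. C4-O3 rises to a double bond. C5-C2 rises to a double bond. N7-C4 drops to a single bond. C2-C1 drops to a single bond. Six atoms carry these changes: N7, C4, O3, C5, C2 and C1. I commit to that list.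

Next comes what the forecaster reasoned from these groups. The forecaster reasoned that the two methyl groups on C5 would stabilise positive character there. It thought that the trifluoromethyl group would make N7 a weak nucleophile. The forecaster concluded that O3-C5 would change before N7-C1. It expected an early transition state. It expected one stage, with a single saddle point and no intermediate. The forecaster reasoned that the two methyl groups and the aldehyde would ease the barrier, and that the trifluoromethyl group would raise it somewhat.

Now I turn to the calculation. The setting, unless another is named: electronic energy, B3LYP-D3(BJ)/def2-SVP, the gas phase, with a barrier measured from the minimum at the reactant end of the path. The bond orders are of Wiberg's kind, in the IAO basis.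

I look at O3-C5 and N7-C1 on the climb. At 26% of the stretch of the path in which the bonds change, the electronic energy at B3LYP-D3(BJ)/def2-SVP in the gas phase is 24.5 kcal/mol above the minimum at the reactant end of the path, with N7-C1 at 2.49 Å (bond order 0.08), O3-C5 at 1.86 Å (0.51).

Where does the transition state lie? The transition state comes at 47% of the stretch of the path in which the bonds change.

How high is the saddle point? The calculation gives a barrier of 34.1 kcal/mol at ωB97M-V/def2-TZVP//B3LYP-D3(BJ)/def2-SVP in the gas phase, in electronic energy, above the minimum at the reactant end of the path. The path's own figure is a barrier of 28.0 kcal/mol at B3LYP-D3(BJ)/def2-SVP in the gas phase, in electronic energy, above the minimum at the reactant end of the path. The blind forecast of 27.0 kcal/mol for the barrier in electronic energy above the minimum at the reactant end of the path at B3LYP-D3(BJ)/def2-SVP in the gas phase lies 1.0 kcal/mol under the calculated value and counts as a hit.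

Do the two bonds change together or one after the other? The blind forecast that O3-C5 would change before N7-C1 along the path holds: along the path N7-C1 lags behind O3-C5. Each bond can be placed on the stretch by itself. O3-C5 has made half of its change by 32% of the stretch of the path in which the bonds change. N7-C1 has made half of its change by 66% of that stretch.

How far along is the saddle point? The blind forecast that the transition state would be early does not hold: at the transition state the two forming and breaking bonds stand, on average, at 48% of their change in bond order; under 40% counts as early and over 60% as late, so it is central; the per cent of the stretch measures something else, the place on the way.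

And the path as a whole? The blind forecast that the path would run in one stage holds: the path has a single stage.

At the transition state the reacting atoms form a ring of six atoms, a chair. Now the tail of the stretch, with N7-C1 and O3-C5 in view. At 98% of the stretch of the path in which the bonds change, the electronic energy at B3LYP-D3(BJ)/def2-SVP in the gas phase is 8.4 kcal/mol above the minimum at the reactant end of the path, with N7-C1 at 1.54 Å (bond order 0.88), O3-C5 at 2.55 Å (0.02). At 98% of that stretch the path is not yet at its end: the energy there lies 21.2 kcal/mol above the minimum at the product end of the path. The step ends with a reaction energy of -12.8 kcal/mol at B3LYP-D3(BJ)/def2-SVP in the gas phase, in electronic energy, between the minima at the two ends of the path.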